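Notes to self. Read the groups off the drawing: `CO[C:4]1=[C:7](COC(C)=O)[CH2:5][S:9](=O)(=O)[CH2:3]1>>CO[C:4]([C:7](COC(C)=O)=[CH2:5])=[CH2:3].O=[S:9]=O`. S9 sits in a five-membered ring with C3, C4, C7 and C5, and it carries two oxygens. C3 and C5 are the methylene carbons on sulfur. C4 bears the methoxy group, C7 bears the acetoxymethyl group, and the ring double bond joins C4 to C7. Going across the arrow, C5-S9 and C3-S9 break. C5-C7 rises to a double bond, C4-C3 rises to a double bond, and C7-C4 drops to a single bond.

As drawn, from left to right, this step is a cheletropic loss of sulfur dioxide from a 3-sulfolene to a diene.

The forecaster thought the barrier would be set mainly by how far the two carbon-sulfur bonds must stretch before the new diene conjugation and free sulfur dioxide pay back the cost. The forecaster judged sulfur dioxide a very good leaving fragment. The forecaster expected neither the methoxy group nor the acetoxymethyl group to shift the barrier much. For the overall energy, the forecaster reasoned that a second carbon-carbon pi bond, relief of ring constraint and the strong double bonds of free sulfur dioxide would compensate for the two lost carbon-sulfur sigma bonds. On electronic energy alone, the forecaster expected the step to stay uphill.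

Now the climb itself. Unless something else is named, an energy here is an electronic energy at ωB97M-V/def2-TZVP on geometries from B3LYP-D3(BJ)/def2-SVP in the gas phase, and a barrier is counted from the reactant at its lowest located minimum. The calculation arrives at a barrier of 29.6 kcal/mol in electronic energy above the reactant at its lowest located minimum at ωB97M-V/def2-TZVP//B3LYP-D3(BJ)/def2-SVP in the gas phase. As for that climb, the blind forecast of 34.0 kcal/mol for the barrier in electronic energy above the reactant at its lowest located minimum at ωB97M-V/def2-TZVP//B3LYP-D3(BJ)/def2-SVP in the gas phase came out 4.4 kcal/mol too high.

Next, the kinds of energy, one at a time. The first entry on the ladder is a barrier of 28.3 kcal/mol in electronic energy with zero-point energy above the reactant at its lowest located minimum at ωB97M-V/def2-TZVP//B3LYP-D3(BJ)/def2-SVP in the gas phase. The enthalpy of activation is the heat taken up at constant pressure in going from the reactant to the saddle point. For this saddle point, the calculation has a barrier of 28.2 kcal/mol in enthalpy above the reactant at its lowest located minimum at ωB97M-V/def2-TZVP//B3LYP-D3(BJ)/def2-SVP in the gas phase. Free energy comes in four versions, from two treatments of the low modes and two standard states. The harmonic pair starts with a barrier of 29.0 kcal/mol in free energy (harmonic, 1 atm) above the reactant at its lowest located minimum at ωB97M-V/def2-TZVP//B3LYP-D3(BJ)/def2-SVP in the gas phase. Its partner is a barrier of 29.0 kcal/mol in free energy (harmonic, 1 M) above the reactant at its lowest located minimum at ωB97M-V/def2-TZVP//B3LYP-D3(BJ)/def2-SVP in the gas phase. The Grimme pair starts with a barrier of 28.5 kcal/mol in free energy (low modes after Grimme, 1 atm) above the reactant at its lowest located minimum at ωB97M-V/def2-TZVP//B3LYP-D3(BJ)/def2-SVP in the gas phase. Its partner is a barrier of 28.5 kcal/mol in free energy (low modes after Grimme, 1 M) above the reactant at its lowest located minimum at ωB97M-V/def2-TZVP//B3LYP-D3(BJ)/def2-SVP in the gas phase.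

Now keep the geometries and change the method. The barrier in electronic energy above the reactant at its lowest located minimum in the gas phase, always with the saddle point and the minima on both sides as optimised at B3LYP-D3(BJ)/def2-SVP, comes to 15.0 kcal/mol at B3LYP-D3(BJ)/def2-SVP, 27.8 kcal/mol at M06-2X/def2-TZVP, 21.9 kcal/mol at PBE0-D3(BJ)/def2-SVP, 28.5 kcal/mol at PBE0-D3(BJ)/def2-TZVP and 29.6 kcal/mol at ωB97M-V/def2-TZVP. Then the shifts, one by one. Set against B3LYP-D3(BJ)/def2-SVP, PBE0-D3(BJ)/def2-SVP//B3LYP-D3(BJ)/def2-SVP raises the barrier, counted from the reactant at its lowest located minimum, by 6.9 kcal/mol, both in electronic energy in the gas phase. Staying with that functional and moving to the other basis set, set against B3LYP-D3(BJ)/def2-SVP, PBE0-D3(BJ)/def2-TZVP//B3LYP-D3(BJ)/def2-SVP raises the barrier, counted from the reactant at its lowest located minimum, by 13.5 kcal/mol, both in electronic energy in the gas phase. The remaining functional comes next: set against B3LYP-D3(BJ)/def2-SVP, M06-2X/def2-TZVP//B3LYP-D3(BJ)/def2-SVP raises the barrier, counted from the reactant at its lowest located minimum, by 12.7 kcal/mol, both in electronic energy in the gas phase.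

Continuum solvent comes last. Going from the gas phase to a conductor-like polarizable continuum model of acetonitrile at B3LYP-D3(BJ)/def2-SVP, in electronic energy, moves the barrier, counted from the reactant at its lowest located minimum, by 0.8 kcal/mol, which counts as about the same, and going from the gas phase to the SMD (solvation model based on density) continuum model of acetonitrile at B3LYP-D3(BJ)/def2-SVP, in electronic energy, moves the barrier, counted from the reactant at its lowest located minimum, by 0.8 kcal/mol, which counts as about the same. For the other solvent, going from the gas phase to a conductor-like polarizable continuum model of toluene at B3LYP-D3(BJ)/def2-SVP, in electronic energy, moves the barrier, counted from the reactant at its lowest located minimum, by 0.6 kcal/mol, which counts as about the same, and going from the gas phase to the SMD (solvation model based on density) continuum model of toluene at B3LYP-D3(BJ)/def2-SVP, in electronic energy, moves the barrier, counted from the reactant at its lowest located minimum, by 0.6 kcal/mol, which counts as about the same.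

Where does the step lead? The path shows a reaction energy in electronic energy between the minima at the two ends of the path at B3LYP-D3(BJ)/def2-SVP in the gas phase that comes to -5.0 kcal/mol. The path also shows a reaction energy in electronic energy between the minima at the two ends of the path at ωB97M-V/def2-TZVP//B3LYP-D3(BJ)/def2-SVP in the gas phase that comes to 9.5 kcal/mol. The products show a reaction energy in electronic energy between the separate, relaxed molecules of the two sides at ωB97M-V/def2-TZVP//B3LYP-D3(BJ)/def2-SVP in the gas phase that comes to 15.9 kcal/mol. The blind forecast of 13.0 kcal/mol for the reaction energy in electronic energy between the separate, relaxed molecules of the two sides at ωB97M-V/def2-TZVP//B3LYP-D3(BJ)/def2-SVP in the gas phase came out 2.9 kcal/mol too low.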